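`COC(=O)C[C:9]#[N+:8][S-:5].C[C:6]#[C:2]C(F)F`

The bonds to be made are C9-C6 and S5-C2, and no bond has to be broken: `COC(=O)C[C:9]#[N+:8][S-:5].C[C:6]#[C:2]C(F)F>>COC(=O)C[c:9]1[n:8][s:5][c:2](C(F)F)[c:6]1C`. On the left, `COC(=O)C[C:9]#[N+:8][S-:5]` has C9 triple-bonded to N8 and N8 bonded to S5, with a formal plus charge on N8 and a formal minus charge on S5. C9 also carries a methylene group, and that leads on to the ester group. The partner `C[C:6]#[C:2]C(F)F` has a triple bond between C6 and C2; C6 bears a methyl group, C2 a difluoromethyl group. The product `COC(=O)C[c:9]1[n:8][s:5][c:2](C(F)F)[c:6]1C` is drawn with a five-membered ring. Going round it one meets C9, N8, S5, C2 and C6, and the side groups stay where they were: the methylene group on C9, the methyl group on C6, the difluoromethyl group on C2. C9-N8 and C6-C2 remain bonded throughout, each drawn as a triple bond on the left and as a ring bond on the right. The step drawn here, read from left to right, is a 1,3-dipolar cycloaddition of a nitrile sulfide to an alkyne.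

For all that comes next, barriers are counted from the complex of the two partners; unless something else is named they are given in electronic energy, in the gas phase, at B3LYP-D3(BJ)/def2-SVP, and by bond order is meant the Wiberg bond order in the IAO basis. The atoms to watch are C9 and C6 on one side, S5 and C2 on the other. 1% into the stretch of the path in which the bonds change, the electronic energy at B3LYP-D3(BJ)/def2-SVP in the gas phase stands at 13.6 kcal/mol above the complex of the two partners; C9-C6 is 2.72 Å long (bond order 0.05), S5-C2 is 2.90 Å long (0.07).

Where does the transition state lie? The transition state lies at 22% of the stretch of the path in which the bonds change, and judged by how far the bond changes have come, the transition state is early.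

How high is that point? Its height is a barrier of 17.1 kcal/mol in electronic energy above the complex of the two partners at B3LYP-D3(BJ)/def2-SVP in the gas phase. Beside it stands a barrier of 18.8 kcal/mol in electronic energy above the complex of the two partners at ωB97M-V/def2-TZVP//B3LYP-D3(BJ)/def2-SVP in the gas phase.

Do C9-C6 and S5-C2 change together or one after the other? S5-C2 and C9-C6 are about equally far along at the transition state. For each bond on its own, C9-C6 is half changed at 45% of the stretch of the path in which the bonds change, and S5-C2 is half changed at 49% of that stretch.

In how many stages does the path run? The path runs in one stage.

The same four atoms, C9, C6, S5 and C2, are the ones to read once more. 74% into the stretch of the path in which the bonds change, the electronic energy at B3LYP-D3(BJ)/def2-SVP in the gas phase stands at 31.0 kcal/mol below the complex of the two partners; C9-C6 is 1.56 Å long (bond order 1.04), S5-C2 is 2.20 Å long (0.89). At 74% of that stretch the path is not yet at its end: the energy there lies 41.5 kcal/mol above the minimum at the product end of the path. The step carries a -72.5 kcal/mol reaction energy in electronic energy between the minima at the two ends of the path at B3LYP-D3(BJ)/def2-SVP in the gas phase. This step's reaction energy is better taken from ωB97M-V/def2-TZVP, which on the same geometries gives -81.3 kcal/mol.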